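`CC[N-:2]/[N+:4](C)=[N:5]/C.O=[N+]([O-])[CH:8]=[CH2:3]>>CC[N:2]1[N:4](C)[N:5](C)[C@H:8]([N+](=O)[O-])[CH2:3]1`

`C/[N:5]=[N+:4](\C)[N-:2]C(=O)C(F)(F)F.O=[N+]([O-])[CH:8]=[CH2:3]>>C[N:5]1[N:4](C)[N:2](C(=O)C(F)(F)F)[CH2:3][C@@H:8]1[N+](=O)[O-]`

The pair shown is made of two reactions of a single class: each time, from left to right as drawn, a 1,3-dipolar cycloaddition of an azimine to an alkene.

The two reactions differ at one position: N2 bears an ethyl group in the ethyl member and a trifluoroacetyl group, joined through its carbonyl carbon, in the trifluoroacetyl member. The left-hand side of each reaction holds two molecules. One is the azimine, an open chain of three nitrogens, N2, N4 and N5, with a formal negative charge on N2, a formal positive charge on N4, a double bond between N4 and N5, and a methyl group on each of N4 and N5. The other is nitroethene, whose C8 carries the nitro group and whose C3 is a methylene end, with a double bond between C8 and C3. The right-hand side of each reaction holds one molecule, a five-membered ring of N2, N4, N5, C8 and C3. Two bonds are new on that side, in both members: N5-C8 and N2-C3. N5-N4 drops to a single bond, and C8-C3 drops to a single bond. The formal charges on N2 and N4 are gone. On the left-hand side the changed group stands on N2, the terminal nitrogen of the azimine and an atom whose bonds change. On the right-hand side it stands on the ring nitrogen N2, which is bonded to C3 through the new bond.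

Structures are not part of the comparison: reactants and products are those of B3LYP-D3(BJ)/def2-SVP, and so are the harmonic frequencies; the four reaction energies are computed at B3LYP-D3(BJ)/def2-SVP for the gas phase; one definition serves both members: right-hand side less left-hand side, taken between the separate, relaxed molecules of the two sides; reaction energies are ranked with their signs, the more negative being the lower, and not ranked at 1.0 kcal/mol or less apart; the zero-point-corrected energy of a molecule is its electronic energy together with what its harmonic vibrations hold at absolute zero.

The ethyl member's reaction energy in electronic energy amounts to -37.9 kcal/mol, the trifluoroacetyl member's to -45.3 kcal/mol: a difference of 7.4 kcal/mol, and the trifluoroacetyl member lies lower.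

For the reaction energy in the zero-point-corrected energy the calculation returns -33.5 kcal/mol for the ethyl member and -40.9 kcal/mol for the trifluoroacetyl member; the difference comes to 7.4 kcal/mol, and the lower value belongs to the trifluoroacetyl member.

The difference, the trifluoroacetyl member's reaction energy less the ethyl member's, is itself a reaction energy: that of a formal exchange, the trifluoroacetyl member's reaction run forwards and the ethyl member's run backwards.

On going from electronic energy to the zero-point-corrected energy the reaction energy of the ethyl member shifts by +4.4 kcal/mol, the one of the trifluoroacetyl member by +4.4 kcal/mol; the difference is -7.4 kcal/mol both times: unchanged to the tenth.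

From 222 reactions of this class 300 pairs were formed and counted: a pair's difference changes by a median of 0.2 kcal/mol, against 4.7 kcal/mol for a reaction energy alone, both as sizes; in eight pairs out of ten the change is 0.4 kcal/mol or less; a lower member is named in electronic energy in 235 pairs; in the zero-point-corrected energy that member stays lower in 228, gives way in none, and the call is too close in 7; this pair was itself counted for the class.

On a further pair from this class, take the difference as it stands in electronic energy and use that value in the zero-point-corrected energy: eight pairs out of ten stay within 0.4 kcal/mol; the lower member stays the lower in 228 of 235 pairs that can be ranked; for a single reaction energy the median shift is 4.7 kcal/mol: at least twice a difference's 0.2 kcal/mol; what is measured is the change of the kind of energy, not the error of the harmonic treatment.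

In this pair the difference is the same to the tenth at both settings, within the rule's 0.4 kcal/mol; in electronic energy as in the zero-point-corrected energy, the lower reaction energy belongs to the trifluoroacetyl member.

How often such an estimate holds was counted on some computed cases of the class; for further cases it may hold less often.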